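What can be trusted before any energy is in hand? Only the drawing. The reaction as drawn: `CO[C:6]1=[CH:5][C@@H:7](OC)[C:8]1=O>>CO[C:6](/[CH:5]=[CH:7]/OC)=[C:8]=O`.

Start on the left. The reactant is a ring of four carbon atoms. C6 carries a methoxy group, and C7 carries the other one along with a hydrogen. C5, doubly bonded to C6, carries only a hydrogen. C8 is the ketone carbon, joined to both C6 and C7. Both methoxy-bearing carbons are thus neighbours of the carbonyl carbon.

What does the right-hand side demand of these atoms? C8-C7 breaks, and it is the only bond that does. C8-C6 rises to a double bond, which gives C8 its ketene arrangement with the oxygen. C5-C7 rises to a double bond as well, and C6-C5 drops to a single bond. No ring remains on the right. The four carbons now run in a chain from C7 through C5 and C6 to C8, and each methoxy group stays on its carbon.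

As drawn, from left to right, this step is an electrocyclic ring opening of a cyclobutenone to a vinylketene.

Three questions come out of this: how high the barrier is, where along the path the transition state stands, and whether the bonds change in one stage or in more. A drawing answers none of them.

What could be said from the structures alone? The forecaster reasoned that the electrons of the double bond and the breaking bond would reorganize in one continuous motion. It expected a single transition state with no intermediate on the way. The forecaster argued that the methoxy group on C7 would rotate outward and stabilize the transition state. The forecaster mistakenly thought that the methoxy group on C6 should stabilize the ketene, which an alkoxy group in that position in fact destabilizes; it also expected that group to help to spread charge in the partly opened ring. The forecaster expected both groups in concert to bring the barrier well below that of the unsubstituted ring. The forecaster reasoned that the overall energy change would be modest, and it expected a transition state near the middle of the path.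

Those are claims, and each needs a number. What has to be fixed ahead of any number is how it is counted. What follows is electronic energy at B3LYP-D3(BJ)/def2-SVP in the gas phase wherever nothing else is named, with each barrier counted from the minimum at the reactant end of the path. Likewise for the bonds: by bond order is meant the Wiberg bond order in the IAO basis, by charge the IAO charge.

Which bond is worth watching along the path? C8-C7, the one that has to break. Where does it stand low on the climb? 3% into the stretch of the path in which the bonds change, the electronic energy at B3LYP-D3(BJ)/def2-SVP in the gas phase stands at 7.3 kcal/mol above the minimum at the reactant end of the path; C8-C7 is 1.65 Å long (bond order 0.83).

How high does the climb go? The calculation gives a barrier in electronic energy above the minimum at the reactant end of the path at B3LYP-D3(BJ)/def2-SVP in the gas phase that comes to 24.7 kcal/mol. A sceptic asks for a second opinion, and the same geometry supplies a barrier in electronic energy above the minimum at the reactant end of the path at ωB97M-V/def2-TZVP//B3LYP-D3(BJ)/def2-SVP in the gas phase that comes to 29.5 kcal/mol. The blind forecast of 25.0 kcal/mol for the barrier in electronic energy above the minimum at the reactant end of the path at B3LYP-D3(BJ)/def2-SVP in the gas phase came out 0.3 kcal/mol too high, which counts as a hit.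

Where on the stretch does that summit stand? The transition state lies at 59% of the stretch of the path in which the bonds change. And the breaking bond, how far has it come? C8-C7 is half changed at 53% of that stretch. On the place of the saddle point, the blind forecast that the transition state would be central does not hold: judged by how far the bond changes have come, the transition state is late.

What of the shape of the path: one sweep, or a pause along the way? The forecast that the path would run in one stage holds: along the path the bonds change in one stage.

One more look remains, beyond the summit. Is anything left of C8-C7 at the close of the stretch? 98% into the stretch of the path in which the bonds change, the electronic energy at B3LYP-D3(BJ)/def2-SVP in the gas phase stands at 16.3 kcal/mol above the minimum at the reactant end of the path; C8-C7 is 2.59 Å long (bond order 0.09). At 98% of that stretch the path is not yet at its end: the energy there lies 8.8 kcal/mol above the minimum at the product end of the path. Overall there is a reaction energy in electronic energy between the minima at the two ends of the path at B3LYP-D3(BJ)/def2-SVP in the gas phase that comes to 7.5 kcal/mol.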